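The bonds to be made and broken stand in the labelled reaction: `OC[C:5](/[CH:3]=[CH:2]\[CH:4]=[CH2:1])=[O:7]>>OC[C:5]1=[CH:3][CH:2]=[CH:4][CH2:1][O:7]1`. The step drawn here, read from left to right, is a 6 pi electrocyclic ring closure. One bond has to be made, C1-O7, and the step breaks no link between two atoms outright: each of the other changes is a change of bond order along the chain. The reactant is an open-chain ketone with a row of alternating double and single bonds. C1 is double-bonded to C4, C4 is singly bonded to C2, C2 is double-bonded to C3, C3 is singly bonded to C5, and C5 is double-bonded to the carbonyl oxygen O7. The double bond between C2 and C3 is drawn cis, with C4 and C5 on the same side of it. C1 is a methylene end with two hydrogens, while C4, C2 and C3 each bear one hydrogen. C5 bears the hydroxymethyl group, which stands outside the bonds that change, and O7 has no partner other than C5. In the ring closure C1-O7 forms. C1-C4 drops to a single bond, C4-C2 rises to a double bond, C2-C3 drops to a single bond, C3-C5 rises to a double bond, and C5-O7 drops to a single bond. What is new in the product is a six-membered ring holding one oxygen: O7 now bears two carbons, C1 is a ring methylene, and C5 carries the hydroxymethyl group on its new double bond. Both barriers are electronic energies in the gas phase, counted from the reactant at its lowest located minimum, on geometries from B3LYP-D3(BJ)/def2-SVP. -0.9 kcal/mol: by so much this step's barrier moves from M06-2X/def2-TZVP, 24.7 kcal/mol, to ωB97M-V/def2-TZVP, 23.8 kcal/mol. Of its class 171 steps are computed alike: for them that move has a median of -0.4 kcal/mol, and eight of ten lie between -1.0 kcal/mol and +0.2 kcal/mol: this step lies inside that span. Between M06-2X/def2-TZVP and ωB97M-V/def2-TZVP the class's median move is small, -0.4 kcal/mol: on a next step of this class computed alike it is the allowance that counts: 0.6 kcal/mol around the barrier at M06-2X/def2-TZVP with the median added, as in eight of ten or more of these steps. For this step the sum is 24.3 kcal/mol and the barrier at ωB97M-V/def2-TZVP 23.8 kcal/mol: 0.5 kcal/mol apart, within the allowance.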